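Start at the reactant end, with every bond still as drawn: `N/[N:4]=[N:9]/[C:7](=O)[NH2:8]`. What is joined to what? The carbonyl carbon C7 carries an oxygen, the amino nitrogen N8 and the azo nitrogen N9. N9 is doubly bonded to N4, and N4 carries a further amino group. The product is `N[N:4]([N:9]=[C:7]=O)[NH2:8]`. Reading one structure against the other gives the list of changes. C7-N8 breaks. N8-N4 forms. N9-N4 drops to a single bond, and C7-N9 rises to a double bond, which leaves an isocyanate group on N4. The amino group thus moves from C7 to N4, and the reacting atoms N4, N9, C7 and N8 form a ring of four atoms at the transition state.

A list of changes says nothing about the route, and a sceptic has to ask for it. How long are the two bonds to N8 at a given place on the path? What does that place cost in energy? Where on the path does the transition state lie? How high is the barrier?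

Two conventions have to be fixed ahead of any number. On the energies: energies are given in electronic energy at B3LYP-D3(BJ)/def2-SVP in the gas phase, unless something else is named, and a barrier is counted from the minimum at the reactant end of the path. On the bonds: by bond order is meant the Wiberg bond order in the IAO basis.

Now walk along the path and watch N8, the atom that changes partners. What has to be known at each stop is its distance to C7, its distance to N4, and the energy. The calculation finds that 25% into the stretch of the path in which the bonds change, the electronic energy at B3LYP-D3(BJ)/def2-SVP in the gas phase stands at 39.4 kcal/mol above the minimum at the reactant end of the path; N8-N4 is 2.25 Å long (bond order 0.11), C7-N8 is 1.46 Å long (0.98).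

The next thing to know is where the top of the path stands and what N8 is attached to there. The same two distances and the same two bond orders are the quantities to read. As for the place, the transition state comes at 67% of the stretch of the path in which the bonds change. At that place the structure can be inspected directly: 67% into the stretch of the path in which the bonds change, the electronic energy at B3LYP-D3(BJ)/def2-SVP in the gas phase stands at 66.8 kcal/mol above the minimum at the reactant end of the path; N8-N4 is 1.69 Å long (bond order 0.73), C7-N8 is 1.71 Å long (0.59).

Does the path show any pause between the changes? In the computed profile, along the path the bonds change in one stage.

What remains is the height itself, and whether it depends on the method used for the energy. The path's own top corresponds to a barrier in electronic energy above the minimum at the reactant end of the path at B3LYP-D3(BJ)/def2-SVP in the gas phase that comes to 66.8 kcal/mol. A single-point energy on the same geometries yields a barrier in electronic energy above the minimum at the reactant end of the path at ωB97M-V/def2-TZVP//B3LYP-D3(BJ)/def2-SVP in the gas phase that comes to 66.1 kcal/mol.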